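I start where the forecaster started. To the forecaster this looked like a ring closure in which two new bonds would form in one event. I set the structures down before I go on. The reaction is `Cl[C:8]1=[CH:5]CC[CH:6]=[CH:7]1.O=C[CH:9]=[CH2:2]>>O=C[C@H:9]1[C@H:5]2CC[C@H:6]([CH:7]=[C:8]2Cl)[CH2:2]1`. To name the two molecules, partner A is `Cl[C:8]1=[CH:5]CC[CH:6]=[CH:7]1`, which bears C5, C6, C7 and C8, and partner B is `[CH2:2]=[CH:9]C=O`, which bears C2 and C9. The chlorine stands on C8, next to C5. The aldehyde group stands on C9, and C2 is a plain methylene end. C5-C9 forms and C6-C2 forms, and the reacting atoms make a ring of six.

Now the reasoning. The forecaster reasoned that the aldehyde group would pull electron density out of the double bond beside it. It reasoned that this polarisation would keep the two new bonds from growing evenly. The forecaster judged C2 to be the more electron-poor and more open carbon of that double bond, so it expected C6-C2 to be the short contact at the transition state. It expected C5-C9 to stay the long contact at the substituted carbon. For the barrier, the forecaster argued that a ring diene would already have the shape needed for reaction. It thought that the aldehyde would help as well, and that the exo approach and the pull of the chlorine would add something back. The transition state itself should, in the forecaster's view, come early on the path.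

Now I go through the calculation item by item. Geometry comes first. I take the contact at the methylene end. The optimised saddle point has C6-C2 at 2.12 Å at the transition state. The forecast of 2.15 Å for C6-C2 was 0.03 Å too long, which counts as a hit. I move to the other contact. The same structure shows C5-C9 at 2.49 Å. On that distance, the forecast of 2.55 Å for C5-C9 was 0.06 Å too long, which counts as a hit. I check that this is a proper saddle point. It carries a single imaginary frequency of 413i cm-1. In that motion, of the stretching of the two forming bonds in the imaginary mode, C6-C2 makes up 65%.

Next question: how far have the bonds come? I need a definition here: by bond order is meant the Wiberg bond order in the IAO basis, by charge the IAO charge, at B3LYP-D3(BJ)/def2-SVP. For the methylene end, C6-C2 has made 43% of its change in bond order at the transition state. For the aldehyde-bearing carbon, C5-C9 has made 25% of its change in bond order. Across the pair, the two forming bonds have made 34% of their change in bond order on average. Regarding the place of the saddle point on the path, the blind forecast that the transition state would be early holds: the transition state is early.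

I also ask where electrons go. Between the two molecules, partner A has given up 0.13 e of charge at the transition state.

Energy is left. I fix the convention once: what follows is electronic energy at ωB97M-V/def2-TZVP on geometries from B3LYP-D3(BJ)/def2-SVP in the gas phase wherever nothing else is named, with each barrier counted from the separated molecules. What does it cost to bend each molecule, and what comes back? In the geometry-level breakdown, the 19.6 kcal/mol of electronic energy to distort partner A, the 9.9 kcal/mol of electronic energy to distort partner B and the electronic interaction energy of -19.5 kcal/mol between them add up to the barrier of 10.0 kcal/mol in electronic energy above the separated molecules at B3LYP-D3(BJ)/def2-SVP in the gas phase. The end of the path is the next thing I note. The calculation finds a reaction energy in electronic energy between the separate, relaxed molecules of the two sides at ωB97M-V/def2-TZVP//B3LYP-D3(BJ)/def2-SVP in the gas phase that comes to -38.0 kcal/mol. Then the climb itself. The saddle point stands at a barrier in electronic energy above the separated molecules at ωB97M-V/def2-TZVP//B3LYP-D3(BJ)/def2-SVP in the gas phase that comes to 18.3 kcal/mol. The blind forecast of 17.0 kcal/mol for the barrier in electronic energy above the separated molecules at ωB97M-V/def2-TZVP//B3LYP-D3(BJ)/def2-SVP in the gas phase was 1.3 kcal/mol too low, which counts as a hit.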